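Which bonds have to be made and broken in `CCC[C@@H:5]1[O:6][O:9][O:7][CH2:2]1>>[O+:7]([O-:9])=[CH2:2].CCC[CH:5]=[O:6]`, and what does the calculation give for the barrier of this step?

The step drawn here, read from left to right, is a cycloreversion of a primary ozonide to a carbonyl oxide and a carbonyl compound.

Two bonds break, C2-C5 and O9-O6, and no bond forms between atoms that were apart. The reactant `CCC[C@H:5]1[CH2:2][O:7][O:9][O:6]1` is a five-membered ring of two carbons and three oxygens: C5 and C2 are joined directly, and the oxygen chain O6, O9, O7 bridges them. C5 carries the propyl chain and one hydrogen and is a stereocentre; C2 is a methylene carbon with two hydrogens. Breaking both bonds opens the ring into two molecules. In the carbonyl oxide `[CH2:2]=[O+:7][O-:9]`, C2-O7 rises to a double bond, O7 bears the positive formal charge and O9 the negative one. In butanal `CCC[CH:5]=[O:6]`, O6-C5 rises to a double bond, and C5 is now the aldehyde carbon.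

Counted from the reactant at its lowest located minimum: electronic energies, gas phase, geometries from B3LYP-D3(BJ)/def2-SVP throughout. Between M06-2X/def2-TZVP and ωB97M-V/def2-TZVP this step's barrier moves by -1.3 kcal/mol: from 29.9 kcal/mol to 28.6 kcal/mol. That move has a median of -1.4 kcal/mol in its class (31 steps computed alike) and runs from -1.8 kcal/mol to -1.3 kcal/mol in eight of ten: this step lies at the upper edge of that span. What carries over to a next step computed alike is the barrier at M06-2X/def2-TZVP plus the class's median, with an allowance of 0.4 kcal/mol, as an estimate of the barrier at ωB97M-V/def2-TZVP: eight of ten or more of the counted steps lay inside. This step's own barriers, 29.9 kcal/mol at M06-2X/def2-TZVP and 28.6 kcal/mol at ωB97M-V/def2-TZVP, differ by 1.3 kcal/mol; the class's median added gives a sum of 28.5 kcal/mol, 0.1 kcal/mol away: within the allowance. This step is itself among the 31 steps counted. ωB97M-V/def2-TZVP puts the barriers of this class too high, and here B3LYP-D3(BJ)/def2-SVP happens to be the better guide: in the gas phase it gives this step an electronic barrier of 19.0 kcal/mol above the reactant at its lowest located minimum.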